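On seeing `COC(=O)c1ccc(/[CH:4]=[CH:6]/[O:3][CH2:5][C:8]#[CH:1])cc1>>COC(=O)c1ccc([C@H:4]([CH:1]=[C:8]=[CH2:5])[CH:6]=[O:3])cc1`, the forecaster thought of a six-membered ring running through C4, C6, O3, C5, C8 and C1.

As drawn, from left to right, this step is a propargyl Claisen-type [3,3]-sigmatropic rearrangement to an allene.

What does the drawing itself settle? C4 bears the aryl ring with its ester group and is doubly bonded to C6. O3 links C6 to the methylene carbon C5, and C5 is joined to the alkyne carbon C8, whose partner C1 is the terminal carbon. C4-C1 forms and O3-C5 breaks in the same step. C6-O3 rises to a double bond, C4-C6 drops to a single bond, C5-C8 rises to a double bond, and C8-C1 drops from a triple to a double bond, so the product carries an aldehyde group and an allene on C4.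

How high should the climb be? The forecaster reasoned that a linear alkyne would have to bend on the way up. It argued that the aryl ring would steady the reactant through conjugation with the enol ether double bond, and that this gain would be lost once C4 began to pyramidalize. It also thought that the aryl ring would take up partial negative character at the carbon end of the breaking carbon-oxygen bond (a mistake, since that end is C5 and the ring sits on C4, on the oxygen side of that bond), and that the ester group would add slightly to that help. From these effects the forecaster inferred a single figure for the barrier.

How long should the two changing bonds be at the top? The forecaster pictured a transition state with the breaking carbon-oxygen bond stretched well beyond a normal single bond and the forming carbon-carbon bond still long. It reasoned that the stiff alkyne carbon would keep the forming bond a bit longer than in an allyl case.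

And where should the top lie between the two ends? The forecaster assumed that bond breaking and bond making would be about equally advanced. It judged that the reaction should release a fair amount of energy. It concluded that the transition state would sit centrally between reactant and product.

What path does the calculation trace? The path runs in one stage, and its saddle point carries a single imaginary frequency of 478i cm-1. C4-C1 makes up 39% of the stretching of the two forming and breaking bonds in the imaginary mode, and O3-C5 makes up 61% of the stretching of the two forming and breaking bonds in the imaginary mode.

How high is that saddle point? Barriers are counted from the reactant at its lowest located minimum; unless something else is named they are given in electronic energy, in the gas phase, at ωB97M-V/def2-TZVP//B3LYP-D3(BJ)/def2-SVP. The calculation gives a 31.4 kcal/mol barrier in electronic energy above the reactant at its lowest located minimum at ωB97M-V/def2-TZVP//B3LYP-D3(BJ)/def2-SVP in the gas phase. The blind forecast of 32.0 kcal/mol for the barrier in electronic energy above the reactant at its lowest located minimum at ωB97M-V/def2-TZVP//B3LYP-D3(BJ)/def2-SVP in the gas phase lies 0.6 kcal/mol over the calculated value and counts as a hit.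

What lies at the far end of the step? Next comes a -19.5 kcal/mol reaction energy in electronic energy between the separate, relaxed molecules of the two sides at ωB97M-V/def2-TZVP//B3LYP-D3(BJ)/def2-SVP in the gas phase.

Where does the forming bond stand? The path ends with C4-C1 measuring 1.52 Å at the product end of the path. Its saddle point has C4-C1 measuring 2.25 Å at the transition state. The forecast of 2.25 Å for C4-C1 is exactly the calculated value and counts as a hit.

And the breaking bond? The path opens with O3-C5 measuring 1.42 Å at the reactant end of the path. The optimised saddle point has O3-C5 measuring 1.85 Å at the transition state. The forecast of 1.95 Å for O3-C5 is 0.10 Å longer than the calculated value and counts as a hit.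

How far have the bonds come at that point? By bond order is meant the Wiberg bond order in the IAO basis, by charge the IAO charge, at B3LYP-D3(BJ)/def2-SVP. The saddle point shows a bond order of 0.29 for C4-C1 at the transition state and a bond order of 0.48 for O3-C5. Around the rest of the ring stand a bond order of 1.39 for C6-O3 and a bond order of 1.37 for C5-C8. Next to them come a bond order of 1.43 for C4-C6 and a bond order of 2.46 for C8-C1. C4-C1 has made 30% of its change in bond order, and O3-C5 has made 49% of its change in bond order. The two forming and breaking bonds have made 39% of their change in bond order on average. The blind forecast that the transition state would be central does not hold: this is an early transition state.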